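Question: given only the drawn structures of `N[CH:2]=[C:1]=[N:3][C@@H:6](O)[CH3:7]>>N[C@H:2]([C:1]#[N:3])[CH2:7][CH2:6]O`, how high is the barrier, how long are C6-N3 and C2-C7 at the saddle point, and where does the transition state stand between the two sides?

The forecaster could see the two structures, the list of bonds that change, the level of theory and the medium. It could see no energy, no length, no bond order and no charge from the calculation.

The drawn structures say this much. In the reactant `[CH3:7][C@H:6](O)[N:3]=[C:1]=[CH:2]N` the nitrogen N3 carries the carbon C6, which bears a hydroxyl group and the methyl carbon C7. N3 is doubly bonded to C1, and C1 is doubly bonded to C2, which bears an amino group. In the product `[N:3]#[C:1][C@@H:2](N)[CH2:7][CH2:6]O` C1 and N3 make up a cyano group on C2. Four bonds are made or lost between the two pictures. C7-H7 breaks and C6-H7 forms, which puts the hydrogen on the neighbouring carbon. C6-N3 breaks and C2-C7 forms, which hands the two-carbon unit from nitrogen to carbon. The reacting atoms form a ring of six atoms at the transition state.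

The forecaster reasoned that the electron count would be that of a cyclic rearrangement of six electrons. It reasoned that C7 would have to stay on C6 while reaching for C2 and giving up H7. The forecaster judged that this geometric demand should be the main source of the barrier. The forecaster thought that the amino group would make C2 a poor partner for the incoming carbon, and it thought that the gain from making the cyano group would offset this. The hydroxyl group was expected to support C6 as the nitrogen departs. The forecaster assumed that the product would be the more stable side, so it expected C2-C7 to be long at the saddle point and C6-N3 to be stretched. The forecaster concluded that the transition state would be central.

Now the calculation, geometry before energy. In the reactant it gives C6-N3 at 1.47 Å in the reactant as the data set optimised it, and in the product C2-C7 at 1.53 Å in the product as the data set optimised it. The saddle point shows lengths of 1.30 Å for C7-H7 and 2.47 Å for C6-N3 and 1.40 Å for C6-H7 and 2.41 Å for C2-C7 at the transition state. For what these distances mean in bonding, bond orders are Wiberg bond orders in the IAO basis and charges are IAO charges, at B3LYP-D3(BJ)/def2-SVP on the data set's geometries. The two heavy-atom bonds come out with a C6-N3 bond order of 0.15 at the transition state and a C2-C7 bond order of 0.27. The hydrogen is held by a C7-H7 bond order of 0.49 and a C6-H7 bond order of 0.38. On how far the heavy-atom bonds have changed: C6-N3 has made 85% of its change in bond order, and C2-C7 has made 27% of its change in bond order. Set side by side, at the transition state, C2-C7 is less advanced than C6-N3. Over all four bonds, the four forming and breaking bonds have made 50% of their change in bond order on average at the transition state. The cumulated unit shows a C1-N3 bond order of 2.56 and a C2-C1 bond order of 1.33. The nitrogen carries a charge of -0.25 e on N3 in the reactant as the data set optimised it and a charge of -0.38 e on N3 at the transition state.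

For the energies, what follows is electronic energy at ωB97X-D3/def2-TZVP in the gas phase wherever nothing else is named, with each barrier counted from the reactant as the data set optimised it. The energies at ωB97X-D3/def2-TZVP are those of the data set of Grambow, Pattanaik and Green; the set checked that the motion of the imaginary mode fits the bonds that change and reports no path followed down from the saddle point; bond orders, charges and any energy named at B3LYP-D3(BJ)/def2-SVP are ours, on the data set's geometries. The data set lists this step in the opposite direction: the side told here as the reactant is the one that it lists as the product, and the barrier told here is counted from the data set's own energies of the saddle point and of that side. The calculation gives a 77.5 kcal/mol barrier in electronic energy at ωB97X-D3/def2-TZVP in the gas phase (above the reactant as the data set optimised it). Between the two sides it gives a reaction energy in electronic energy at ωB97X-D3/def2-TZVP in the gas phase (between the two sides as the data set optimised them) that comes to -24.2 kcal/mol. For the way back it gives a reverse barrier of 101.7 kcal/mol in electronic energy at ωB97X-D3/def2-TZVP in the gas phase (above the product as the data set optimised it).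

The verdicts come item by item. On the breaking carbon-nitrogen bond: the blind forecast of 2.00 Å for C6-N3 at the transition state was 0.47 Å too short. On the new carbon-carbon bond: the forecast of 2.20 Å for C2-C7 was 0.21 Å too short. On the place of the saddle point between the two sides: the blind forecast that the transition state would be central holds: this is a central transition state. On the barrier: the blind forecast of 45.0 kcal/mol for the barrier in electronic energy at ωB97X-D3/def2-TZVP in the gas phase (above the reactant as the data set optimised it) was 32.5 kcal/mol too low.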